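Groups first. In `C[n:2]1[n:5][c:7](-c2cccc(Cl)c2)[o:1][c:6]1=O` a methyl group sits on N2 and a chlorophenyl ring sits on C7, with the chlorine meta to the ring carbon joined to C7. C6 carries the exocyclic carbonyl oxygen, and N5 and O1 carry no group at all. The molecule is a neutral five-membered ring of two nitrogens, two carbons and one oxygen. The connections, for later reference: N2 is joined to N5, N5 to C7, C7 to O1, O1 to C6, and C6 to N2. Two bonds break in this step, C7-O1 and N2-C6, and the ring opens at both places. C6-O1 rises to a double bond, and C6 leaves with its two oxygens as carbon dioxide, `O=C=O`. The other product, `C[N-:2][N+:5]#[C:7]c1cccc(Cl)c1`, is an open chain, and what is new in it is the triple bond between C7 and N5, with a formal positive charge on N5 and a formal negative charge on N2.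

The numbers of 47 reactions of our own computing, each, as drawn, a loss of carbon dioxide from a 1,3,4-oxadiazol-2(3H)-one to a nitrile imine, stand together on a card (a summary in numbers, counted over reactions of one class) of this reaction's class; these reactions all start from a 3-methyl-1,3,4-oxadiazol-2-one with an aryl or hetaryl group at position 5, a 3-ethyl-1,3,4-oxadiazol-2-one with an aryl or hetaryl group at position 5, or a 5-methyl-1,3,4-oxadiazol-2-one with an aryl or hetaryl group on nitrogen 3. The setting: electronic energy, ωB97M-V/def2-TZVP//B3LYP-D3(BJ)/def2-SVP, the gas phase; a barrier is measured from the minimum at the reactant end of the path. Eight of ten barriers of the card lie between 58.5 kcal/mol and 62.3 kcal/mol; the median is 60.2 kcal/mol. Tried on its own members, each left out in turn, the median of the others misses the calculated barrier by 1.3 kcal/mol on the mean; 79% of these estimates lie within two kcal/mol. The other members' median gives this reaction 60.1 kcal/mol. Calculated, this reaction's barrier is 61.9 kcal/mol. This barrier lies inside the span in which eight of ten of the card's barriers lie. The estimate stands 1.8 kcal/mol too low, which is larger than the 1.3 kcal/mol that the card errs by on the mean. At the saddle point, C7-O1: between 2.28 Å and 2.48 Å in eight of ten of the card's reactions, 2.46 Å by the card's estimate, 2.47 Å in the calculation; N2-C6: between 1.66 Å and 1.77 Å in eight of ten of the card's reactions, 1.68 Å by the card's estimate, 1.67 Å in the calculation.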